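In `CCOc1cccc([C:6]#[N+:7][S-:5])c1.Br[C:2]#[CH:4]>>CCOc1cccc(-[c:6]2[n:7][s:5][cH:4][c:2]2Br)c1`, the reacting carbon of the first molecule, C6, carries a benzene ring, and that ring bears an ethoxy group meta to the ring carbon attached to C6. This molecule is a nitrile sulfide: C6 is triple-bonded to N7, which carries a formal positive charge, and N7 is bonded to S5, which carries a formal negative charge. The second molecule is bromoacetylene, a two-carbon alkyne in which C2 bears the bromine atom, C4 bears the hydrogen atom, and a triple bond joins the two carbons. The chain of C6, N7 and S5 adds across this triple bond through its two ends. At one end, C6-C2 forms and joins the aryl-bearing carbon to the bromine-bearing carbon. At the other end, S5-C4 forms and joins the sulfur atom to the hydrogen-bearing carbon. C6-N7 and C2-C4, each drawn as a triple bond in its reactant, become ring bonds of the product. What is new in the product is a five-membered ring of C6, N7, S5, C4 and C2, drawn without formal charges, in which bromine on C2 stands next to the aryl group on C6.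

37 reactions that we have computed ourselves make up a card (the numbers of one class's reactions, counted together) of this reaction's class: each is, as drawn, a 1,3-dipolar cycloaddition of a nitrile sulfide to an alkyne; they all pair a nitrile sulfide with a terminal alkyne; for each the path counted is the one that bonds the substituted carbon of the alkyne to the carbon end of the dipole. The setting: electronic energy, ωB97M-V/def2-TZVP//B3LYP-D3(BJ)/def2-SVP, the gas phase; a barrier is measured from the separated molecules. The card's barriers: median 11.8 kcal/mol; eight in ten from 10.7 kcal/mol to 12.5 kcal/mol. The card checks itself: one member is left out and estimated by the median of the rest, and so each in turn; the mean miss is 0.6 kcal/mol, and for 100% of the members the estimate comes within two kcal/mol. The estimate for this reaction is 11.8 kcal/mol: the median of the members beside it. Calculated, this reaction's barrier is 11.7 kcal/mol. Held against the range that eight in ten of the card's barriers fill, this barrier lies inside it. The estimate came out 0.1 kcal/mol too high, a miss smaller than the card's mean error of 0.6 kcal/mol. At the saddle point, the card has C6-C2 between 2.38 Å and 2.40 Å in eight of ten reactions and estimates 2.38 Å; calculated: 2.40 Å; the card has S5-C4 between 2.66 Å and 2.68 Å in eight of ten reactions and estimates 2.67 Å; calculated: 2.66 Å.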